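A dipole and an alkene, and a five-membered ring in the product. The forecaster thought at once of a cycloaddition that would close the ring in a single act. I want to follow that thought before I let any number in.

I set the pieces out. The whole change is `[CH2:1]=[O+:9][O-:3].CC(=O)/[CH:6]=[CH:4]/N(C)C>>CC(=O)[C@H:6]1[O:3][O:9][CH2:1][C@@H:4]1N(C)C`. To name the players: partner A is `[CH2:1]=[O+:9][O-:3]`, which bears C1, O3 and O9, and partner B is `CC(=O)/[CH:6]=[CH:4]/N(C)C`, which bears C4 and C6. I read the bonds off the drawing. C1-C4 forms. O3-C6 forms. C4 bears the dimethylamino group. C6 bears the acetyl group. The product ring holds two oxygens next to each other and three carbons. That much needs no calculation.

Now the forecaster's reasoning. The forecaster pictured the alkene as push-pull, with the amino group expected to feed density through the double bond toward the acetyl group. It reasoned that C6 would carry the nucleophilic character and that C4 would carry the electrophilic character. The forecaster judged the terminal oxygen of the dipole to be its rich end and thought the carbon to be its poor end. The forecaster concluded that the natural pairing would be the other way round from the one asked about. The orbital help at the saddle point should therefore be weaker, so the forecaster expected a climb from the complex that would be neither tiny nor forbidding. The forecaster also assumed a strongly exergonic step. From these two points it reasoned that the saddle point should come early, and that both new bonds should still be long there.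

That is the forecast. I move on to the calculation and take geometry before energy.

I start with the carbon-carbon contact. The optimised saddle point, exo in shape and with the acetyl carbonyl group s-cis to the reacting C4-C6 double bond, has C1-C4 at 2.16 Å at the transition state. The forecast of 2.20 Å for C1-C4 was 0.04 Å too long, which counts as a hit. For scale, the same pair ends as C1-C4 at 1.56 Å at the product end of the path.

I turn to the oxygen end. Here the structure shows O3-C6 at 2.25 Å at the transition state. On this distance, the forecast of 2.35 Å for O3-C6 was 0.10 Å too long, which counts as a hit. In the ring the contact settles as O3-C6 at 1.42 Å at the product end of the path.

Lengths are one measure. Bond orders are another, and I need a convention for them: by bond order is meant the Wiberg bond order in the IAO basis, by charge the IAO charge, at B3LYP-D3(BJ)/def2-SVP. With that fixed, C1-C4 has made 35% of its change in bond order at the transition state, and O3-C6 has made 26% of its change in bond order. On average the two forming bonds stand at 30% of their change in bond order. The bonds that were already there answer too: I find a bond order of 1.29 for C1-O9 and a bond order of 1.38 for C4-C6. Where does that place the saddle point along the way? The blind forecast that the transition state would be early holds: the transition state is early.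

Does charge move between the two molecules? I check: partner A has taken up 0.14 e of charge at the transition state, and partner B has given up 0.14 e of charge at the transition state.

Only now the energies. I fix the convention once: what follows is free energy (harmonic, 1 atm) at ωB97M-V/def2-TZVP on geometries from B3LYP-D3(BJ)/def2-SVP in the gas phase wherever nothing else is named, with each barrier counted from the complex of the two partners. How is the path built? The path has a single stage.

I ask what each molecule pays to reach its shape at the saddle point. The electronic distortion energy of partner A at B3LYP-D3(BJ)/def2-SVP in the gas phase, 8.5 kcal/mol, and that of partner B, 8.5 kcal/mol, are about the same. Against that cost stands the interaction, and the 8.5 kcal/mol of electronic energy to distort partner A, the 8.5 kcal/mol of electronic energy to distort partner B and the electronic interaction energy of -21.1 kcal/mol between them add up to the barrier of -4.1 kcal/mol in electronic energy above the separated molecules at B3LYP-D3(BJ)/def2-SVP in the gas phase.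

What lies at the far end? The ring closure comes with a -42.5 kcal/mol reaction energy in free energy (harmonic, 1 atm) between the minima at the two ends of the path at ωB97M-V/def2-TZVP//B3LYP-D3(BJ)/def2-SVP in the gas phase.

The climb is what remains. From the complex the calculation gives a barrier in free energy (harmonic, 1 atm) above the complex of the two partners at ωB97M-V/def2-TZVP//B3LYP-D3(BJ)/def2-SVP in the gas phase that comes to 11.7 kcal/mol. The blind forecast of 13.5 kcal/mol for the barrier in free energy (harmonic, 1 atm) above the complex of the two partners at ωB97M-V/def2-TZVP//B3LYP-D3(BJ)/def2-SVP in the gas phase was 1.8 kcal/mol too high, which counts as a hit.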